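Two bonds have to be made in `C[CH:4]=[N+:8]=[N-:2].C[C:1]1=[CH:5]C(=O)OC1=O>>C[C@H:4]1[N:8]=[N:2][C@@:1]2(C)C(=O)OC(=O)[C@@H:5]12`: C4-C5 forms between the carbon end of the diazo group and one alkene carbon, and N2-C1 forms between the terminal nitrogen of that group and the other alkene carbon. In the same step, C4-N8 drops to a single bond and C5-C1 drops to a single bond. One molecule is diazoethane: C4 carries a methyl group and a hydrogen, N8 is the central nitrogen with a formal positive charge, and N2 is the terminal nitrogen with a formal negative charge. The other is a cyclic anhydride with five ring atoms, among them C1, C5 and the oxygen that links two carbonyl carbons. C1 carries a methyl group, C5 carries a hydrogen, and each of the two is bonded to one carbonyl carbon. The product has a new ring of five atoms, made up of C4, N8, N2, C1 and C5. In it C4, C5 and C1 are saturated carbons, N8 and N2 carry no formal charge, and C1 and C5 belong to the anhydride ring as well.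

A card (a summary in numbers, counted over reactions of one class) of this reaction's class rests on 39 reactions that we have computed ourselves; each is, as drawn, a 1,3-dipolar cycloaddition of a diazo compound to an alkene; all of them pair a diazo compound with an (E)-1,2-disubstituted alkene, a (Z)-1,2-disubstituted or trisubstituted alkene, a cyclopropene, or a doubly activated cyclic alkene; they have 9 to 12 non-hydrogen atoms in all. Energies are electronic energies at ωB97M-V/def2-TZVP//B3LYP-D3(BJ)/def2-SVP in the gas phase; a barrier counts from the separated molecules. The card's barriers: median 10.6 kcal/mol; eight in ten from 6.7 kcal/mol to 15.2 kcal/mol. For a member left out, the estimate by the others' median lies 2.9 kcal/mol from its calculated barrier on the mean; it comes within two kcal/mol for 38% of the members. The card's estimate for this reaction, made without it, comes to 10.9 kcal/mol. This reaction's barrier from the calculation itself is 6.4 kcal/mol. Held against the range that eight in ten of the card's barriers fill, this barrier lies under its lower end. Estimate and calculation lie 4.5 kcal/mol apart, the estimate too high; on the mean the card errs by 2.9 kcal/mol, so this miss is the larger. At the saddle point, the card has C4-C5 between 2.13 Å and 2.32 Å in eight of ten reactions and estimates 2.23 Å; calculated: 2.19 Å; the card has N2-C1 between 2.16 Å and 2.43 Å in eight of ten reactions and estimates 2.30 Å; calculated: 2.29 Å.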